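Groups on the reacting atoms, read from the drawing: `CO[CH:1](OC)[C:5](=[O:4])[N-:9][N+:2](C)(C)C>>CO[CH:1](OC)[N:9]=[C:5]=[O:4].C[N:2](C)C`. The step drawn here, read from left to right, is a Curtius-type rearrangement of an N-acyl aminimide, the carbon group passing from the acyl carbon to nitrogen as the tertiary amine leaves.

C1 carries one hydrogen and two methoxy groups, and its fourth bond goes to the carbonyl carbon C5. C5 has three partners: C1, O4 and N9. N9 bears the formal negative charge and no hydrogen, and it links C5 to N2. N2 bears the formal positive charge and three methyl groups. The one reactant, `CO[CH:1](OC)[C:5](=[O:4])[N-:9][N+:2](C)(C)C`, is a neutral molecule holding both charges on neighbouring nitrogens. Two bonds break and one forms: C1-C5 breaks, N9-N2 breaks, and C1-N9 forms. C5-N9 rises to a double bond. On the right stand two uncharged molecules. One is the isocyanate `CO[CH:1]([N:9]=[C:5]=[O:4])OC`, in which N9 joins C1 to C5, and C5 has two partners, N9 and O4, each by a double bond. The other is trimethylamine, `C[N:2](C)C`, in which N2 has three bonds, all to methyl groups.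

One level serves throughout, B3LYP-D3(BJ)/def2-SVP, and the energies are electronic; barriers are heights above the reactant at its lowest located minimum; the geometries are those optimised in the gas phase, and a solvent model enters by single-point energies on them. This step's barrier is 31.0 kcal/mol in a conductor-like polarizable continuum model of acetonitrile and 30.7 kcal/mol in the SMD (solvation model based on density) continuum model of acetonitrile, and the shift is -0.3 kcal/mol. With 33 steps of this class counted, the shifts centre on a median of -0.3 kcal/mol, with eight of ten inside -0.4 kcal/mol to -0.1 kcal/mol; this step is one of the counted; it lies within that span. When a further step of the class is taken up, the barrier in the SMD model of acetonitrile is estimated as the one in the conductor-like model of acetonitrile less 0.3 kcal/mol; the margin on that is 0.2 kcal/mol (so far does the span reach from its median); no error of a continuum model is in that margin, only the spread of the shift; with 0.2 kcal/mol of margin on 0.3 kcal/mol, eight cases of ten share the sign of the shift, while its size runs from -0.4 kcal/mol to -0.1 kcal/mol: which way is settled, how far is not. For the step at hand, 31.0 kcal/mol less 0.3 kcal/mol gives 30.7 kcal/mol, the very value computed in the SMD model of acetonitrile, to the tenth; without the 0.3 kcal/mol of the rule the gap is 0.3 kcal/mol. On the same geometries the more reliable ωB97M-V/def2-TZVP puts this step's gas-phase barrier 8.0 kcal/mol higher than B3LYP-D3(BJ)/def2-SVP does.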